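The forecaster's first thought, looking at `C=C[C:7]12[N:2]=[C:1](O)[C:3]1(N)[NH:5]2`, would be that everything hangs on one bond. Let us draw it out. C3 and C7 are joined directly, and that bond is shared by two small rings: a three-membered ring of C7, C3 and N5, and a four-membered ring of C7, N2, C1 and C3. C7 carries the vinyl group, C3 the amino group, C1 the hydroxyl group. The product is `C=C[c:7]1[n:2][c:1](O)[c:3](N)[nH:5]1`, a five-membered ring of C7, N2, C1, C3 and N5. Only C3-C7 breaks as drawn.

Now the reasoning toward the guesses. The forecaster reasoned that this shared bond should be the weakest one in the molecule. It reasoned that cutting it would open both small rings at once and would leave the five ring atoms already connected as the product needs them. The driving force was therefore expected to be very large. The forecaster argued that the amino lone pair on C3 and the neighbouring N5 could feed into the orbital that opens on C3 as the bond stretches. It reasoned that the vinyl group and N2 should spread out whatever develops at the C7 end. With both ends supported, the climb was expected to be an easy one for the cleavage of a carbon-carbon bond. The forecaster thought that the stabilisation of the product ring would set in as soon as the bond lengthens. It concluded that the saddle point should come early, with C3-C7 expected to be stretched only part of the way toward the open separation.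

Let us turn to the calculation, geometry to begin with. We start from C3-C7 measuring 1.50 Å at the reactant end of the path, and the optimised saddle point has C3-C7 measuring 2.04 Å at the transition state. On that distance, the forecast of 2.00 Å for C3-C7 was 0.04 Å too short, which counts as a hit.

How high is the climb to that point? A word on conventions for the board: what follows is electronic energy at ωB97M-V/def2-TZVP on geometries from B3LYP-D3(BJ)/def2-SVP in the gas phase wherever nothing else is named, with each barrier counted from the minimum at the reactant end of the path. For the opening of the bicycle the calculation finds a barrier of 22.7 kcal/mol in electronic energy above the minimum at the reactant end of the path at ωB97M-V/def2-TZVP//B3LYP-D3(BJ)/def2-SVP in the gas phase. The blind forecast of 14.0 kcal/mol for the barrier in electronic energy above the minimum at the reactant end of the path at ωB97M-V/def2-TZVP//B3LYP-D3(BJ)/def2-SVP in the gas phase was 8.7 kcal/mol too low. Beyond the saddle point we find a reaction energy in electronic energy between the minima at the two ends of the path at ωB97M-V/def2-TZVP//B3LYP-D3(BJ)/def2-SVP in the gas phase that comes to -69.2 kcal/mol, and the path has a single stage.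

What remains is where on the path the saddle point sits, and for that we look at the bonding itself. Again a convention: the bond orders are of Wiberg's kind, in the IAO basis and the charges are IAO charges, at B3LYP-D3(BJ)/def2-SVP. The saddle point shows C3-C7 with a bond order of 0.26 at the transition state, and C3-C7 has covered 79% of the way to its product bond order. Around the ring we read C1-C3 with a bond order of 0.91, C1-N2 with a bond order of 1.82 and C7-N2 with a bond order of 0.96. The two carbon ends can be followed by their charges. On one side we have 0.17 e on C3 at the reactant end of the path and 0.28 e on C3 at the transition state. On the other side we have 0.17 e on C7 at the reactant end of the path and -0.01 e on C7 at the transition state. As to the position of the saddle point along the path, the blind forecast that the transition state would be early does not hold: the transition state is late.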